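Bonds to make in `CC(C)[N:1]=[N+:6]=[N-:2].N#CC[CH:7]=[CH2:3]>>CC(C)[N:1]1[N:6]=[N:2][C@@H:7](CC#N)[CH2:3]1`: N1-C3 and N2-C7. Bonds to break: none outright as drawn. C3-C7 drops to a single bond. N1-N6 drops to a single bond. The isopropyl group stays on N1, C7 keeps the side chain that ends in the cyano group, and C3 is the bare methylene end. In the product, N1, N6, N2, C7 and C3 make up a five-membered ring.

As drawn, from left to right, this step is a 1,3-dipolar cycloaddition of an azide to an alkene.

The saddle point and the minima on both sides were optimised at B3LYP-D3(BJ)/def2-SVP. At the saddle point the reacting atoms form a ring of five atoms. Every other level below is a single point on those same structures.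

What barrier does this step have at the level of the optimisation, and what reaction energy? For those same structures, what does each of the other levels give, and how far does its barrier sit from the first one?

Unless something else is named, barriers are counted from the separated molecules and given in electronic energy, in the gas phase, at B3LYP-D3(BJ)/def2-SVP. Starting there, the calculation gives a barrier of 10.7 kcal/mol at B3LYP-D3(BJ)/def2-SVP in the gas phase, in electronic energy, above the separated molecules. For the step as drawn there is a reaction energy of -29.3 kcal/mol at B3LYP-D3(BJ)/def2-SVP in the gas phase, in electronic energy, between the separate, relaxed molecules of the two sides.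

Three of the other levels share one functional and differ in basis set. I take those one basis set after another, and the remaining level goes last.

The opening basis set of the three brings a barrier of 14.2 kcal/mol at M06-2X/6-31G(d)//B3LYP-D3(BJ)/def2-SVP in the gas phase, in electronic energy, above the separated molecules. Beside it stands a reaction energy of -36.1 kcal/mol at M06-2X/6-31G(d)//B3LYP-D3(BJ)/def2-SVP in the gas phase, in electronic energy, between the separate, relaxed molecules of the two sides. Set against B3LYP-D3(BJ)/def2-SVP, M06-2X/6-31G(d)//B3LYP-D3(BJ)/def2-SVP raises the barrier, counted from the separated molecules, by 3.5 kcal/mol; both barriers are in electronic energy in the gas phase.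

The next basis set yields a barrier of 16.4 kcal/mol at M06-2X/6-311+G(d,p)//B3LYP-D3(BJ)/def2-SVP in the gas phase, in electronic energy, above the separated molecules. With it goes a reaction energy of -32.0 kcal/mol at M06-2X/6-311+G(d,p)//B3LYP-D3(BJ)/def2-SVP in the gas phase, in electronic energy, between the separate, relaxed molecules of the two sides. Set against B3LYP-D3(BJ)/def2-SVP, M06-2X/6-311+G(d,p)//B3LYP-D3(BJ)/def2-SVP raises the barrier, counted from the separated molecules, by 5.7 kcal/mol; both barriers are in electronic energy in the gas phase.

The third basis set yields a barrier of 19.7 kcal/mol at M06-2X/def2-TZVP//B3LYP-D3(BJ)/def2-SVP in the gas phase, in electronic energy, above the separated molecules. With it goes a reaction energy of -28.2 kcal/mol at M06-2X/def2-TZVP//B3LYP-D3(BJ)/def2-SVP in the gas phase, in electronic energy, between the separate, relaxed molecules of the two sides. Set against B3LYP-D3(BJ)/def2-SVP, M06-2X/def2-TZVP//B3LYP-D3(BJ)/def2-SVP raises the barrier, counted from the separated molecules, by 9.0 kcal/mol; both barriers are in electronic energy in the gas phase.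

The remaining level brings in a second functional, paired with a basis set already met above. That single point returns a barrier of 16.6 kcal/mol at ωB97X-D/6-311+G(d,p)//B3LYP-D3(BJ)/def2-SVP in the gas phase, in electronic energy, above the separated molecules. On the same structures it has a reaction energy of -32.6 kcal/mol at ωB97X-D/6-311+G(d,p)//B3LYP-D3(BJ)/def2-SVP in the gas phase, in electronic energy, between the separate, relaxed molecules of the two sides. Set against B3LYP-D3(BJ)/def2-SVP, ωB97X-D/6-311+G(d,p)//B3LYP-D3(BJ)/def2-SVP raises the barrier, counted from the separated molecules, by 5.9 kcal/mol; both barriers are in electronic energy in the gas phase.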